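`C/[N:3]=[N+:9](\C)[N-:4]C(=O)C(F)(F)F.C[Se][CH:8]=[CH2:6]`

As drawn, the two reactions share one partner, `C/[N:3]=[N+:9](\C)[N-:4]C(=O)C(F)(F)F`, a chain of three nitrogens. N3 bears a methyl group, the central N9 bears a second methyl group and a formal positive charge, and N4 bears a trifluoroacetyl group and a formal negative charge. The other partner is an alkene with a methylene end, C6, and a substituted carbon, C8. The two alkenes, `[CH2:6]=[CH:8][Se]C` and `[CH2:6]=[CH:8]C(=O)OC`, differ in one group: methylseleno on C8 in the first, methoxycarbonyl on C8 in the second. That group stands directly on an atom that gains a bond. N3-C8 and N4-C6 form, and a five-membered ring of three nitrogens and two carbons closes.

The forecaster reasoned that the nitrogen chain would have a high-lying filled orbital on its terminal nitrogens and would suit alkenes with a lowered empty orbital. An ester group on C8 should lower that empty orbital and leave C6 as the electron-poor terminus. The forecaster argued that the selenium lone pair would instead raise the alkene's filled orbital and weaken the main frontier interaction. It expected the methoxycarbonyl member to react through the lower-lying transition state, with a gap that would be more than marginal.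

Energies are given in electronic energy at ωB97M-V/def2-TZVP//B3LYP-D3(BJ)/def2-SVP in the gas phase, unless something else is named, and a barrier is counted from the separated molecules. The members are compared by their exo transition states, and the endo ones are left out. The blind forecast that the methoxycarbonyl member would have the lower barrier holds: the barrier in electronic energy above the separated molecules at ωB97M-V/def2-TZVP//B3LYP-D3(BJ)/def2-SVP in the gas phase for the methylseleno member, 11.4 kcal/mol, is higher than that for the methoxycarbonyl member, 6.5 kcal/mol. As to the size of the gap, the blind forecast of 3.0 kcal/mol for the gap by which the methoxycarbonyl member would lie below the other, both barriers taken in electronic energy above the separated molecules at ωB97M-V/def2-TZVP//B3LYP-D3(BJ)/def2-SVP in the gas phase, came out 1.9 kcal/mol too small, which counts as a hit. In the calculation, with methoxycarbonyl exchanged for methylseleno on C8, the barrier in electronic energy above the separated molecules at ωB97M-V/def2-TZVP//B3LYP-D3(BJ)/def2-SVP in the gas phase of the methylseleno member lies 4.9 kcal/mol above that of the methoxycarbonyl member.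

The next question is what each transition state looks like, one new bond at a time. Bond orders are Wiberg bond orders in the IAO basis, at B3LYP-D3(BJ)/def2-SVP. Start at C8, the atom that bears the varied group, with the bond to N3: the two members are about the same in the N3-C8 distance and the share of its change in bond order that N3-C8 has made, all at the transition state.

The other new bond, N4-C6, closes at the methylene end, next to the substituted carbon. For this bond the optimised structures have N4-C6 at the transition state of the methylseleno member, 2.15 Å, is longer than that bond at the transition state of the methoxycarbonyl member, 2.02 Å. In terms of bond order, the share of its change in bond order that N4-C6 has made at the transition state of the methoxycarbonyl member, 44%, is larger than that at the transition state of the methylseleno member, 35%.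

Each member can then be read on its own. Within the methylseleno member, N4-C6 at the transition state of the methylseleno member, 2.15 Å, is shorter than N3-C8, 2.20 Å, and N4-C6 and N3-C8 are about equally far along at the transition state of the methylseleno member. Within the methoxycarbonyl member, N3-C8 at the transition state of the methoxycarbonyl member, 2.17 Å, is longer than N4-C6, 2.02 Å.

At the product end of the step, where the ring has closed, the reaction energy in electronic energy between the separate, relaxed molecules of the two sides at ωB97M-V/def2-TZVP//B3LYP-D3(BJ)/def2-SVP in the gas phase for the methoxycarbonyl member, -44.2 kcal/mol, and that for the methylseleno member, -45.0 kcal/mol, are about the same.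

Does the N4-C6 distance go along with the barrier in this pair?

In this pair the lower barrier in electronic energy above the separated molecules at ωB97M-V/def2-TZVP//B3LYP-D3(BJ)/def2-SVP in the gas phase goes with the shorter N4-C6 distance at the transition state.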